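`O=[C:2]1[CH:9]=[C:8](Cl)[C@@H:6]1c1ccncc1`

C6 carries one hydrogen and a pyridyl group, bound through the ring carbon opposite the pyridine nitrogen, and it is the stereogenic centre of the reactant, `O=[C:2]1[CH:9]=[C:8](Cl)[C@@H:6]1c1ccncc1`. The ring neighbours of C6 are C2, the carbonyl carbon, and C8, which bears a chlorine atom. C9, the remaining ring atom, carries one hydrogen; a single bond joins it to C2 and a double bond joins it to C8. The reactant is thus a four-membered all-carbon ring that holds a ketone and one carbon-carbon double bond, with the pyridine ring attached as a substituent. The reaction is an isomerisation: the product has the same atoms as the reactant, and the four-membered ring opens at a single place. C2-C6 breaks, which severs the link between the carbonyl carbon and the carbon that carries the pyridyl group. C2-C9 rises to a double bond. C8-C6 rises to a double bond. C9-C8 drops to a single bond. The product, `O=[C:2]=[CH:9]/[C:8](Cl)=[CH:6]\c1ccncc1`, is an open chain in which C2 stands between the oxygen and C9, with a double bond to each, so the carbonyl group has become part of a cumulated unit. Every substituent stays on its original atom. The hydrogen remains on C9 and the chlorine on C8, which is now the inner carbon of the new alkene. C6 keeps its hydrogen and the pyridyl group and forms the far end of the carbon chain. C6 is no longer a stereogenic centre, and the stereogenic element of the product is the new double bond. As drawn, the chlorine and the pyridyl group lie on opposite sides of that double bond.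

For this reaction's class there is a card, counted over 59 reactions that we computed ourselves; as drawn, each is an electrocyclic ring opening of a cyclobutenone to a vinylketene, and each has a path that joins its two ends; all of them are computed here along the path that forms the new stereogenic double bond in the (E) form, and have an aryl or hetaryl group as their varied group. Energies are electronic energies at ωB97M-V/def2-TZVP//B3LYP-D3(BJ)/def2-SVP in the gas phase; a barrier counts from the minimum at the reactant end of the path. On the card the middle eight tenths of the barriers run from 24.1 kcal/mol to 37.2 kcal/mol, around a median of 29.2 kcal/mol. Tried on its own members, each left out in turn, the median of the others misses the calculated barrier by 4.5 kcal/mol on the mean; 20% of these estimates lie within two kcal/mol. For this reaction the estimate, the median of the other members, is 29.2 kcal/mol. Its calculated barrier is 26.0 kcal/mol. Against the card's middle eight tenths this barrier lies inside the span. The estimate missed by 3.2 kcal/mol, too high; that is smaller than the card's mean error of 4.5 kcal/mol. At the saddle point, C2-C6 measures 2.11 Å to 2.17 Å in eight of ten of the card's reactions, 2.13 Å by the card's estimate and 2.15 Å in the calculation. By how far its bonds have changed, this is a late transition state.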